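I begin with what the forecaster could see: the two structures, the bonds that change, and what was asked. It saw no number of the calculation. I sit down in the same place and look at the same drawing.

The reaction as drawn is `[CH2:5]=[N+:2]=[N-:3].CN(C)[C:4]#[C:7]C>>CN(C)[C:4]1=[C:7](C)[N:3]=[N:2][CH2:5]1`. Partner A is `[CH2:5]=[N+:2]=[N-:3]`, which bears N2, N3 and C5, and partner B is `C[C:7]#[C:4]N(C)C`, which bears C4 and C7. As drawn, from left to right, this step is a 1,3-dipolar cycloaddition of a diazo compound to an alkyne.

I read the drawing step by step. C4 bears the dimethylamino group. C7 bears the methyl group. C5 is the methylene end of partner A and is bonded to N2, which is bonded to N3. N2 carries the formal positive charge and N3 the formal negative one. Two bonds form: C5-C4 and N3-C7. Every atom of both partners stays in the product. The product carries a five-membered ring of C4, C7, N3, N2 and C5. C5-N2 is drawn double in partner A and single in the product. C4-C7 is drawn triple in partner B and double in the product. That is all the drawing gives me, and I add no guess of my own.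

Now the forecaster's line of thought. The forecaster reasoned that the dimethylamino group would donate strongly into the triple bond. That should make C7 the nucleophilic end and C4 the electrophilic end. To the forecaster, N3 would be the electrophilic terminus and C5 the nucleophilic one. It reasoned that pairing N3 with C7 and C5 with C4 would be the matched arrangement. The forecaster expected N3-C7 to be well advanced at the transition state. It expected C5-C4 to lag and to stay quite long. The forecaster judged that N3-C7 would be the shorter of the two. For the barrier, it reasoned from simple alkynes meeting the same partner A. The forecaster expected the strong donor on partner B to bring the barrier a little below theirs. An uneven path should also relieve distortion. One bond barely begun and a strongly exothermic ring closure should place the transition state early on the path.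

I leave the forecast there and turn to the calculation. Energies come first, and they need a convention. Unless the sentence names something else, read every energy as electronic energy at ωB97M-V/def2-TZVP on geometries from B3LYP-D3(BJ)/def2-SVP in the gas phase and every barrier as measured from the complex of the two partners. How high is the climb? It comes out as a barrier of 24.5 kcal/mol at ωB97M-V/def2-TZVP//B3LYP-D3(BJ)/def2-SVP in the gas phase, in electronic energy, above the complex of the two partners. The blind forecast of 14.0 kcal/mol for the barrier in electronic energy above the complex of the two partners at ωB97M-V/def2-TZVP//B3LYP-D3(BJ)/def2-SVP in the gas phase came out 10.5 kcal/mol too low.

I go on to the far end of the path. The step comes with a reaction energy of -55.8 kcal/mol at ωB97M-V/def2-TZVP//B3LYP-D3(BJ)/def2-SVP in the gas phase, in electronic energy, between the minima at the two ends of the path.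

Now the geometry of the saddle point. It has a single imaginary frequency of 430i cm-1. I ask which atoms move in that mode. Of the stretching of the two forming bonds in the imaginary mode, C5-C4 makes up 59%; of the stretching of the two forming bonds in the imaginary mode, N3-C7 makes up 41%.

Next I take the forming bonds one at a time. The optimised structure has a C5-C4 distance of 2.34 Å at the transition state. The forecast of 2.75 Å for C5-C4 came out 0.41 Å too long. The other new bond comes with an N3-C7 distance of 2.32 Å. The forecast of 2.15 Å for N3-C7 came out 0.17 Å too short. For scale, the closed ring carries a C5-C4 distance of 1.50 Å at the product end of the path and an N3-C7 distance of 1.41 Å.

Lengths alone leave me short of one measure, so I define it now. By bond order is meant the Wiberg bond order in the IAO basis, by charge the IAO charge, at B3LYP-D3(BJ)/def2-SVP. The saddle point has a bond order of 0.27 for C5-C4 at the transition state and a bond order of 0.24 for N3-C7. The bonds of the two partners stand at a bond order of 1.33 for C5-N2, a bond order of 2.41 for C4-C7 and a bond order of 2.30 for N2-N3.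

How far has the step come at that point? C5-C4 has made 27% of its change in bond order, and N3-C7 has made 21% of its change in bond order. By this measure, the forecast that C5-C4 would lag behind N3-C7 does not hold. The two forming bonds have made 24% of their change in bond order on average. Along the path the bonds change in one stage. The blind forecast that the transition state would be early holds: the transition state is early.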